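`CC(=O)[C:1]#[N+:5][O-:4].C/[CH:2]=[CH:8]/C(F)(F)F`

Two new bonds have to be made in this cycloaddition, C1-C8 and O4-C2, and no bond of either partner is cleaved outright. The partners are `CC(=O)[C:1]#[N+:5][O-:4]`, which carries an acetyl group on C1 and a formally negative O4 next to a formally positive N5, and `C/[CH:2]=[CH:8]/C(F)(F)F`, in which C2 bears a methyl group and C8 the trifluoromethyl group. The product `CC(=O)[C:1]1=[N:5][O:4][C@H:2](C)[C@H:8]1C(F)(F)F` contains a five-membered ring made up of C1, N5, O4, C2 and C8. In the drawn structures C8-C2 drops to a single bond, while the triple bond C1-N5 is drawn as a double bond in the product. The whole change is `CC(=O)[C:1]#[N+:5][O-:4].C/[CH:2]=[CH:8]/C(F)(F)F>>CC(=O)[C:1]1=[N:5][O:4][C@H:2](C)[C@H:8]1C(F)(F)F`.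

The reacting atoms form a ring of five atoms at the transition state. Three matters remain open once the structures have been read. How high is the barrier? Where along the path does the transition state lie? And how far has each of the two new bonds come at a given point of the path?

Conventions have to be fixed before any of this can be discussed: the level is B3LYP-D3(BJ)/def2-SVP in the gas phase and the energies are given in electronic energy, unless something else is named; a barrier is counted from the complex of the two partners. In addition, bond orders are Wiberg bond orders in the IAO basis. As to the general form of the profile, the path has a single stage.

Followed from the reactant end, the quantities worth watching are the two distances between the partners, carbon to carbon at one end of the alkene and oxygen to carbon at the other, each with its bond order. On the reactant side of the summit, at 25% of the stretch of the path in which the bonds change the electronic energy at B3LYP-D3(BJ)/def2-SVP in the gas phase is 14.2 kcal/mol above the complex of the two partners, with C1-C8 at 2.23 Å (bond order 0.23), O4-C2 at 2.52 Å (0.15).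

The location of the summit itself is the next question. According to the calculation, the transition state lies at 29% of the stretch of the path in which the bonds change, and judged by how far the bond changes have come, the transition state is early.

Beyond the summit, attention returns to the same two contacts and to the energy that goes with them. In the middle of the stretch, at 50% of the stretch of the path in which the bonds change the electronic energy at B3LYP-D3(BJ)/def2-SVP in the gas phase is 8.2 kcal/mol above the complex of the two partners, with C1-C8 at 1.89 Å (bond order 0.62), O4-C2 at 2.29 Å (0.38).

A complementary measure of progress is available for each new bond separately. For the carbon-carbon contact, C1-C8 is half changed at 42% of the stretch of the path in which the bonds change; for the oxygen-carbon contact, O4-C2 is half changed at 56% of that stretch. What is shown here is limited to these positions and to the single profile described; nothing beyond them is claimed.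

There remains the height of the summit. The path's own level yields a 14.3 kcal/mol barrier in electronic energy above the complex of the two partners at B3LYP-D3(BJ)/def2-SVP in the gas phase. Single-point energies on the same geometries give a 16.4 kcal/mol barrier in electronic energy above the complex of the two partners at ωB97M-V/def2-TZVP//B3LYP-D3(BJ)/def2-SVP in the gas phase.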